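Both sides of the step keep every bond: the amide, the chlorine-bearing fused aromatic core and the oxygen-containing ring all come through untouched. Here is the molecule: `[C@H:3]1([CH2:7][CH2:5][C@:1]([CH2:6][CH2:2]1)([OH:4])[CH2:9]NC(=O)c1c2n(c(c1)[C@@H]1CCOC1)cccc2Cl)[CH3:8]`

The moving part is the ring C3-C2-C6-C1-C5-C7, with methyl C8 on C3, and with hydroxyl O4 and the amide arm through C9 both on C1. What happens here is a cyclohexane ring leaving its chair. On the drawing, C1 and C3 face each other across the ring, joined by one path through C2 and C6 and another through C5 and C7. The source of structures and energies is the neural network potential OrbMol v2.

The forecaster began with the bare ring, where the twist-boat lies well above the chair and the barrier stands higher still. This start looked already raised, with methyl C8 rubbing against axial hydrogens and hydroxyl O4 adding a smaller penalty, while the larger arm through C9 sat equatorial, so both the barrier and the end point were expected to come down from the parent values. A twist-boat, the forecaster reasoned, could carry the methyl into a roomier, almost equatorial site and release most of its strain, while the small hydroxyl took the more axial-like site at the quaternary C1. The internal hydrogen bond between the hydroxyl and the amide was taken to survive in both forms at little cost, as the flexible arm adjusted. The fused aromatic system and the oxygen-containing ring were treated as remote spectators. That reasoning put both the barrier and the end point a little under those of the parent ring.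

Now the calculation, starting with how the groups stand. In the chair, C8 on C3 is axial, O4 on C1 is axial and C9 on C1 is equatorial. A chair with an axial group need not be the lower of the ring's two chairs. The two minima are a chair and a twist-boat. Gas-phase electronic energy is meant, measured from the first minimum, except where stated. The ring makes a climb of 10.2 kcal/mol in electronic energy to the saddle point, and the step carries a free energy barrier of 10.3 kcal/mol at 298 K (low modes after Grimme). The path was traced from one initial conformer. The guess for the barrier in electronic energy, 9.6 kcal/mol, turned out 0.6 kcal/mol too low. The ring's puckering amplitude reads 0.57 Å at the top, against 0.57 Å in the chair and 0.77 Å in the twist-boat. The potential mimics ωB97M-V in def2-TZVPD. Now the end of the step. The second minimum sits 4.4 kcal/mol above the first in electronic energy. The free energy of the step at 298 K comes to 3.9 kcal/mol. The ring then faces a barrier of 5.8 kcal/mol in electronic energy for the way back. On end minus start in electronic energy the forecaster gave 4.2 kcal/mol, which is 0.2 kcal/mol too low. The inverted chair lies beyond this step and was left out.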